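`[H]/N=[C:1](\[C:9](O)=[O:5])[C:6](N)=O`

C6-O5 has to be made and C6-C1 has to be broken in the step `[H]/N=[C:1](\[C:9](O)=[O:5])[C:6](N)=O>>N=[C:1]=[C:9](O)[O:5][C:6](N)=O`: what barrier does the calculation give for this step?

The steps of its class are taken from two public data sets and computed anew: those in which the same pattern of bonds between the same elements forms, breaks and changes in order.

The reactant is an imine whose carbon, C1, bears three groups as drawn. A double bond joins C1 to a nitrogen that carries one hydrogen. A single bond joins C1 to C9, the carbon of a carboxylic acid group, and C9 holds a hydroxyl group and the doubly bonded oxygen O5. A further single bond joins C1 to C6, the carbon of a primary amide group, and C6 holds an amino group and a doubly bonded oxygen of its own. Reactant and product are isomers, with one molecule on each side of the arrow. The reacting atoms are C1, C9, O5 and C6, and at the saddle point they form a ring of four atoms. The amide carbon C6 leaves C1 and attaches to O5, which stands on the neighbouring carbon C9: C6-C1 breaks and C6-O5 forms. In the same step C9-C1 rises to a double bond and C9-O5 drops to a single bond. The hydroxyl group on C9, the nitrogen on C1, and the amino group and the oxygen on C6 stay bonded as drawn. The product is a ketenimine whose C1 now bears the nitrogen and C9 by two double bonds, with C9 holding the hydroxyl group and O5. O5 is now an ester oxygen linking C9 to C6, and C6 has become the carbon of a carbamate group.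

Electronic energies in the gas phase, barriers from the minimum at the reactant end of the path; both levels on geometries from B3LYP-D3(BJ)/def2-SVP.

This step's barrier reads 83.9 kcal/mol at M06-2X/def2-TZVP and 83.1 kcal/mol at ωB97M-V/def2-TZVP, a move by -0.8 kcal/mol.

The class's own record, 241 steps computed alike: a median move of -0.4 kcal/mol, eight of ten from -1.3 kcal/mol to +0.7 kcal/mol: this step lies inside that span.

The class's median move, -0.4 kcal/mol, is small: what counts on a next step of this class computed alike is the allowance: the barrier at M06-2X/def2-TZVP with the median added came within 1.1 kcal/mol of the barrier at ωB97M-V/def2-TZVP in eight of ten or more of these steps.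

This step's own sum, 83.5 kcal/mol, misses its barrier at ωB97M-V/def2-TZVP by 0.4 kcal/mol: within the allowance; without the median added the miss is 0.8 kcal/mol; this step is one of the 241 steps counted.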